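Bonds to make and bonds to trim, read off `Br[C:7]#[N+:3][O-:8].CC[C:1]#[C:6]C(=O)OC>>CC[c:1]1[c:7](Br)[n:3][o:8][c:6]1C(=O)OC`: C7-C1 and O8-C6 form, and C7-N3 and C1-C6 each drop to a double bond, taking the product's ring in its alternating-bond drawing. The step drawn here, read from left to right, is a 1,3-dipolar cycloaddition of a nitrile oxide to an alkyne.

The nitrile oxide is a three-atom chain with bromine on its carbon end: C7 carries the bromine and is triple-bonded to N3, and N3 carries O8. Formal charges as drawn: plus on N3, minus on O8. C7 has no other substituent, so its only neighbours are the bromine and N3. The alkyne is an internal one, with no hydrogen on either carbon. C1 carries an ethyl group, and C6 carries a methyl ester, attached through the ester's carbonyl carbon.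

Watch the pairing here: the carbon end of the nitrile oxide, C7, bonds to the ethyl-bearing C1, and the oxygen end, O8, bonds to the ester-bearing C6. N3-O8 is a single bond as drawn on both sides, so the drawings give it no change to write down.

The product is a neutral ring of five atoms, an isoxazole. In it, C7 bears the bromine, C1 the ethyl group and C6 the ester, and N3 and O8 are ring neighbours with the formal charges gone.

Both barriers are electronic energies in the gas phase, counted from the separated molecules, on geometries from B3LYP-D3(BJ)/def2-SVP. At B3LYP-D3(BJ)/def2-SVP this step's barrier is 7.5 kcal/mol, at ωB97M-V/def2-TZVP 12.2 kcal/mol: a move by +4.7 kcal/mol. Its class, 111 steps computed alike, has a median of +4.4 kcal/mol for that change, with eight of ten from +3.4 kcal/mol to +6.1 kcal/mol: this step lies inside that span. A next step of this class computed alike: its barrier at B3LYP-D3(BJ)/def2-SVP plus the class's median, give or take 1.7 kcal/mol, is what to expect at ωB97M-V/def2-TZVP: it held in eight of ten or more of these steps. For this step the sum is 11.9 kcal/mol and the barrier at ωB97M-V/def2-TZVP 12.2 kcal/mol: 0.3 kcal/mol apart, within the allowance; taken as it is, the barrier at B3LYP-D3(BJ)/def2-SVP misses that at ωB97M-V/def2-TZVP by 4.7 kcal/mol; this step is itself among the 111 steps counted.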